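In `O[CH2:1][CH2:7][CH2:5][C:2]#[N:3]` a chain of four carbon atoms carries a hydroxyl group at one end and a cyano group at the other. C1 bears the hydroxyl group and the hydrogen H1. C7 and C5 are the two methylene carbons between C1 and the nitrile carbon C2, which is triply bonded to N3. The products are `O[CH:1]=[CH2:7]`, which keeps the hydroxyl group on C1, and `[NH:3]=[C:2]=[CH2:5]`, in which N3 holds the former H1. Reading one side against the other names the bonds that change. C1-H1 breaks and N3-H1 forms, which moves the hydrogen from one end of the chain to the other. C7-C5 breaks, and the chain falls into two fragments. C1-C7 rises to a double bond, C5-C2 rises to a double bond, and C2-N3 drops to a double bond. At the saddle point the reacting atoms C1, H1, N3, C2, C5 and C7 form a ring of six atoms.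

The saddle point and the minima on both sides of it were optimised at B3LYP-D3(BJ)/def2-SVP in the gas phase; each further level enters as a single point on those structures. How high is the barrier of this fragmentation, and by how much does the number differ from one of these levels to another? A convention is needed before any energy is quoted: barriers are counted from the minimum at the reactant end of the path; unless something else is named they are given in electronic energy, in the gas phase, at B3LYP-D3(BJ)/def2-SVP.

For this saddle point, with the saddle point and the minima on both sides kept as optimised at B3LYP-D3(BJ)/def2-SVP, the barrier in electronic energy above the minimum at the reactant end of the path in the gas phase comes to 66.7 kcal/mol at B3LYP-D3(BJ)/def2-SVP, 67.5 kcal/mol at B3LYP/def2-SVP, 73.2 kcal/mol at M06-2X/def2-TZVP and 74.0 kcal/mol at ωB97M-V/def2-TZVP.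

The reaction energies belong to the same set of structures. The geometry's own level yields a 38.0 kcal/mol reaction energy in electronic energy between the minima at the two ends of the path at B3LYP-D3(BJ)/def2-SVP in the gas phase. Leaving out the dispersion term yields a 36.0 kcal/mol reaction energy in electronic energy between the minima at the two ends of the path at B3LYP/def2-SVP//B3LYP-D3(BJ)/def2-SVP in the gas phase. The next single point delivers a 42.6 kcal/mol reaction energy in electronic energy between the minima at the two ends of the path at M06-2X/def2-TZVP//B3LYP-D3(BJ)/def2-SVP in the gas phase. The remaining one delivers a 42.0 kcal/mol reaction energy in electronic energy between the minima at the two ends of the path at ωB97M-V/def2-TZVP//B3LYP-D3(BJ)/def2-SVP in the gas phase.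

What remains is the set of shifts of the barrier against the geometry's own level. As for the dispersion correction, at B3LYP-D3(BJ)/def2-SVP, in electronic energy, the D3(BJ) dispersion term moves the barrier, counted from the minimum at the reactant end of the path, by 0.9 kcal/mol, which counts as about the same. For the second level, going from B3LYP-D3(BJ)/def2-SVP to M06-2X/def2-TZVP//B3LYP-D3(BJ)/def2-SVP, in electronic energy in the gas phase, raises the barrier, counted from the minimum at the reactant end of the path, by 6.6 kcal/mol. For the third, going from B3LYP-D3(BJ)/def2-SVP to ωB97M-V/def2-TZVP//B3LYP-D3(BJ)/def2-SVP, in electronic energy in the gas phase, raises the barrier, counted from the minimum at the reactant end of the path, by 7.3 kcal/mol.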